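Notes to self on this one. Reactant end of the path: two separate molecules, every bond as drawn on the left. The step in full: `COc1ccc(/[CH:6]=[N+:2](/C)[O-:3])cc1.FC(F)[C:7]#[CH:9]>>COc1ccc([C@H:6]2[N:2](C)[O:3][CH:9]=[C:7]2C(F)F)cc1`. The step drawn here, read from left to right, is a 1,3-dipolar cycloaddition of a nitrone to an alkyne.

Left side, the nitrone: C6 carries one hydrogen and a para-methoxyphenyl ring and is double-bonded to N2. N2 has a formal plus charge and a methyl group. O3 is bonded to N2 and has a formal minus charge. Left side, the alkyne: C7 and C9 share the triple bond, C7 carries the difluoromethyl group and C9 a hydrogen.

Right side: two bonds form, C6-C7 and O3-C9. So the drawing pairs the aryl-bearing carbon with the carbon that holds the difluoromethyl group, and the oxygen with the terminal alkyne carbon. C6, N2, O3, C9 and C7 make up a ring of five atoms in the product: one oxygen, one nitrogen, three carbons. C6-N2 drops to a single bond. C7-C9 is drawn double in the product. Both formal charges are gone there. N2 keeps its methyl group, O3 stays bonded to N2, and C9 keeps its hydrogen. C6 has four different neighbours on the right: hydrogen, the aryl ring, N2 and C7.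

Conventions for these notes: unless the sentence names something else, read every energy as electronic energy at B3LYP-D3(BJ)/def2-SVP in the gas phase and every barrier as measured from the complex of the two partners. By bond order is meant the Wiberg bond order in the IAO basis, by charge the IAO charge.

What are the distances C6-C7 and O3-C9 at the opening of the stretch in which the bonds change? The point at 1% of the stretch of the path in which the bonds change has an electronic energy at B3LYP-D3(BJ)/def2-SVP in the gas phase of 6.8 kcal/mol above the complex of the two partners, with 2.71 Å for C6-C7 (bond order 0.05), 2.43 Å for O3-C9 (0.08).

Where does the transition state lie? The transition state is reached at 43% of the stretch of the path in which the bonds change. What do C6-C7 and O3-C9 look like at that saddle point? The point at 43% of the stretch of the path in which the bonds change has an electronic energy at B3LYP-D3(BJ)/def2-SVP in the gas phase of 15.7 kcal/mol above the complex of the two partners, with 2.25 Å for C6-C7 (bond order 0.29), 1.99 Å for O3-C9 (0.39). How high is the barrier? The climb comes out as a barrier of 15.7 kcal/mol at B3LYP-D3(BJ)/def2-SVP in the gas phase, in electronic energy, above the complex of the two partners, next to a barrier of 18.1 kcal/mol at ωB97M-V/def2-TZVP//B3LYP-D3(BJ)/def2-SVP in the gas phase, in electronic energy, above the complex of the two partners. How far have the bond changes come at this saddle point? Judged by how far the bond changes have come at the transition state, 32% on average (under 40% early, over 60% late), the transition state is early; the per cent of the stretch says where it lies on the way, which is another measure. The path has a single stage.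

Now a look again at the two new bonds, C6-C7 and O3-C9, near the close of the stretch. The point at 96% of the stretch of the path in which the bonds change has an electronic energy at B3LYP-D3(BJ)/def2-SVP in the gas phase of 26.0 kcal/mol below the complex of the two partners, with 1.62 Å for C6-C7 (bond order 0.91), 1.41 Å for O3-C9 (1.03). The point at 96% of that stretch is not the path's end: its energy stands 14.5 kcal/mol above the minimum at the product end of the path. The whole step carries a -40.5 kcal/mol reaction energy at B3LYP-D3(BJ)/def2-SVP in the gas phase, in electronic energy, between the minima at the two ends of the path.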